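`F[C:7]F.C[C:4](C(F)(F)F)=[CH2:1]>>C[C@@:4]1(C(F)(F)F)[C:7](F)(F)[CH2:1]1`

`F[C:7]F.C[C:4](Cl)=[CH2:1]>>C[C@@:4]1(Cl)[C:7](F)(F)[CH2:1]1`

One class holds both reactions shown: taken from left to right as drawn, either one is an addition of a singlet carbene to an alkene (cyclopropanation).

The trifluoromethyl member and the chloro member share one left-hand partner, a carbene whose carbon C7 carries two fluorine atoms. The other left-hand partner in each member is an alkene with a methylene end, C1, joined by a double bond to C4, and C4 also carries a methyl group. Each left-hand side holds two separate molecules. Each right-hand side holds one molecule, a cyclopropane with a ring of three carbon atoms. The ring atoms are C1, C4 and C7. Two bonds form in both members, C7-C1 and C7-C4, and neither is present on the left-hand side. C1-C4 drops to a single bond, and this single bond is a side of the ring. The one group that is changed is the remaining substituent on C4: a trifluoromethyl group in the trifluoromethyl member, a chlorine atom in the chloro member. On the left-hand side this group stands directly on the alkene carbon C4, an atom whose bonds change. On the right-hand side it stands directly on the ring carbon C4, which is now bonded to C1 and C7.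

Which member has the lower, that is the more negative, reaction energy is said only for differences above 1.0 kcal/mol; neither kind of energy has structures of its own: structures and harmonic frequencies are those of B3LYP-D3(BJ)/def2-SVP; a reaction energy is, for both members, the difference between the separate, relaxed molecules of the two sides, left-hand side subtracted from right-hand side; the reaction energies compared come from the single level B3LYP-D3(BJ)/def2-SVP, for the gas phase; in the free energies the temperature is 298.15 K and each molecule is an ideal gas at 1 atm; where two molecules become one, the free motion of two is traded for vibration in one, and the entropy so lost puts the reaction energy in free energy above the electronic one.

The trifluoromethyl member has a reaction energy of -54.9 kcal/mol in electronic energy, the chloro member one of -51.1 kcal/mol: a difference of 3.8 kcal/mol, and the trifluoromethyl member lies lower.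

The reaction energies in free energy are -38.2 kcal/mol (the trifluoromethyl member) and -34.8 kcal/mol (the chloro member), so that the trifluoromethyl member lies 3.4 kcal/mol lower.

Run the chloro member's reaction forwards and the trifluoromethyl member's backwards, on paper: the energy of that exchange is the chloro member's reaction energy less the trifluoromethyl member's.

On going from electronic energy to free energy the reaction energy of the trifluoromethyl member shifts by +16.7 kcal/mol, the one of the chloro member by +16.3 kcal/mol: the difference goes from +3.8 kcal/mol to +3.4 kcal/mol, a change of 0.4 kcal/mol.

The count for this class covers 106 pairs built from 78 reactions: a pair's difference changes by a median of 0.3 kcal/mol, against 16.6 kcal/mol for a reaction energy alone, both as sizes; in eight pairs out of ten the change is 0.6 kcal/mol or less; ranking is possible in electronic energy for 65 pairs: in free energy the ranking comes out the same in 59, opposite in none, too close to call in 6; that count includes this pair.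

If the pair is a new one of this class, the difference in free energy can be put equal to the one in electronic energy, a rule that is off by 0.6 kcal/mol or less eight times out of ten; the lower member stays the lower in 59 of 65 pairs that can be ranked; the 0.3 kcal/mol of a difference compares with 16.6 kcal/mol for a reaction energy on its own: at least double; the accuracy of the harmonic treatment is not what these counts test.

This pair: a change of 0.4 kcal/mol in the difference, within the 0.6 kcal/mol that covers eight pairs in ten; the trifluoromethyl member stays the lower member, in electronic energy and in free energy.

How often such an estimate holds was counted on some computed cases of the class; for further cases it may hold less often.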